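Put this step on the board and look at it with me: `COc1cc2c(cc1OC)[C@@H](c1ccccn1)[N@@H+:8]([C@@:9](Oc1ccccc1)(OC(C)(C)C)[O-:4])CC2.[O:3]=[c:6]1[nH:1]cccc1>>COc1cc2c(cc1OC)CC[N:8]([C@@:9](Oc1ccccc1)(OC(C)(C)C)[OH:4])[C@@H]2c1ncccc1.[OH:3][c:6]1[n:1]cccc1`. The forecaster pictured the pyridone as a bridge between N8 and O4, with N1 giving H1 to O4, while O3 would accept H8 from N8.

What can you read off the drawing yourself? In the substrate, N8 carries H8 and a positive charge, and O4 on C9 carries a negative charge. In the pyridone, N1 carries H1, and O3 is the oxygen on C6. Two bonds form, O4-H1 and H8-O3, and two break, N8-H8 and N1-H1. As drawn, the step is a proton relay through 2-pyridone which converts a zwitterionic tetrahedral adduct into the neutral form.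

What would you say about the energy from the structures alone? The forecaster judged that charge separation across neighbouring atoms should be very unfavourable in the gas phase. It reasoned that the basicity of the alkoxide should far exceed the acidity of the pyridone nitrogen, and that the step should run strongly downhill.

And how should the two protons move? The forecaster pictured one concerted but uneven motion in which O4 would take H1 first. That should leave the pyridone with anion-like character and should make O3 a better base for pulling H8 off N8. The forecaster reasoned that O4-H1 should be nearly formed at the transition state. H8 was thought to be in flight there, because the proton on N8 should move later and O3 should be the weaker base.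

Some costs should remain as well. Heavy atoms would have to shift to bring O3 within reach of N8, and the change of tautomer in the ring should cost something too. The forecaster inferred its figure for the barrier by weighing the favourable overall change against these costs.

Now to the numbers. Both energies and geometries were produced by the neural network potential OrbMol v2. For this text, the measure is gas-phase electronic energy, from the minimum on the reactant side; at the reactant end the molecules form one complex.

How high is the climb? The calculation shows a barrier of 6.9 kcal/mol. The blind forecast of 3.0 kcal/mol for the barrier turned out 3.9 kcal/mol too low. The start is one located arrangement of the partners, in one conformer, which need not be the lowest.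

How far have the bonds changed at the saddle point? GFN2-xTB gave the Wiberg bond orders. The bonds that form show O4-H1 with a bond order of 0.63 at the saddle and H8-O3 with a bond order of 0.28. The bonds that break show N8-H8 with a bond order of 0.60 and N1-H1 with a bond order of 0.23. The carbon-oxygen bonds at the two oxygens show C9-O4 with a bond order of 1.09 and O3-C6 with a bond order of 1.34.

And the distances? Take the bonds that break, where the optimised structures have N8-H8 of length 1.05 Å at the reactant end of the path and N1-H1 at 1.04 Å at the path's start. N8-H8 at the saddle point, 1.16 Å, is shorter than N1-H1, 1.49 Å.

Turn to the bond that forms at O4, and you read O4-H1 at 1.00 Å at the product end and O4-H1 at 1.07 Å in the transition state. The guess of 1.10 Å for O4-H1 lay 0.03 Å too long.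

The other new bond, at O3, comes with H8-O3 of length 1.00 Å at the end of the path and H8-O3 at 1.37 Å at the saddle point. The forecast of 1.30 Å for H8-O3 was 0.07 Å too short. The potential mimics ωB97M-V with def2-TZVPD. The energy of the saddle point was lowered by three tenths of a kcal/mol, a shift fitted to DFT on steps of this kind. Zero-point energy is left out of the electronic energies, while a hydrogen moves in this step.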